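`C[CH:8]=[N+:3]=[N-:9].C[C:7]#[C:4]C(F)(F)F>>C[C@@H:8]1[N:3]=[N:9][C:7](C)=[C:4]1C(F)(F)F`

`C[CH:8]=[N+:3]=[N-:9].C[C:7]#[C:4]CO>>C[C@@H:8]1[N:3]=[N:9][C:7](C)=[C:4]1CO`

Each of the two reactions drawn here, read from left to right, is a 1,3-dipolar cycloaddition of a diazo compound to an alkyne.

The single change between the two: the group on C4 is a trifluoromethyl group in the trifluoromethyl member and a hydroxymethyl group in the hydroxymethyl member. The rest of the drawing is shared. The diazo partner in both is diazoethane: C8 carries a methyl group and one hydrogen, N3 in the middle has the formal positive charge, and N9 at the end has the formal negative charge. The other partner is an alkyne with a triple bond between C7 and C4, and C7 carries a methyl group. Note for later: the varied group sits directly on C4, an atom that gains a bond, so it is attached right at a reacting position. Two bonds form, C8-C4 and N9-C7. As drawn, nothing breaks outright: C4-C7 drops to a double bond and C8-N3 drops to a single bond. Each product is a neutral five-membered ring of C8, N3, N9, C7 and C4. In that ring, C8 is a saturated carbon with its methyl group and hydrogen, N3 and N9 are joined by a double bond, and C7 and C4 are joined by a double bond, each still holding its own substituent.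

At 1.0 kcal/mol or less a gap counts as too close to call; both members' barriers are counted from the separated molecules; both levels are asked on one set of geometries, optimised at B3LYP-D3(BJ)/def2-SVP; the kind of energy and the medium stay the same throughout: electronic energy, in the gas phase.

At B3LYP-D3(BJ)/def2-SVP, the trifluoromethyl member has a barrier of 6.1 kcal/mol and the hydroxymethyl member one of 12.3 kcal/mol; the trifluoromethyl member's is the lower by 6.2 kcal/mol.

The barriers at ωB97M-V/def2-TZVP are 9.7 kcal/mol for the trifluoromethyl member and 15.4 kcal/mol for the hydroxymethyl member; the trifluoromethyl member's is the lower by 5.7 kcal/mol.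

Set against B3LYP-D3(BJ)/def2-SVP, ωB97M-V/def2-TZVP moves the trifluoromethyl member's barrier by +3.6 kcal/mol and the hydroxymethyl member's by +3.1 kcal/mol; taken as the hydroxymethyl member's barrier less the trifluoromethyl member's, the gap is +6.2 kcal/mol at B3LYP-D3(BJ)/def2-SVP and +5.7 kcal/mol at ωB97M-V/def2-TZVP, a move of 0.5 kcal/mol.

For the 327 pairs counted in this class, which 313 reactions make up, the sizes of the moves have these medians: 3.5 kcal/mol for a barrier, 0.4 kcal/mol for a gap; for eight of ten gaps the move is 1.1 kcal/mol or less; of the 226 pairs whose gap is called at B3LYP-D3(BJ)/def2-SVP, the order is kept at ωB97M-V/def2-TZVP by 209, turned round by 4 and too close to call for 13; this pair is among those counted.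

For a further pair of this class, what the gap is at B3LYP-D3(BJ)/def2-SVP serves as the estimate at ωB97M-V/def2-TZVP, and 1.1 kcal/mol is what eight of ten keep within; against a gap's 0.4 kcal/mol, a barrier's own median move is 3.5 kcal/mol: twice as much or more; how true either level is lies outside these numbers.

With 0.5 kcal/mol, the move of this pair's gap lies within the 1.1 kcal/mol that eight of ten keep; the order of the two holds, with the trifluoromethyl member the lower at B3LYP-D3(BJ)/def2-SVP as at ωB97M-V/def2-TZVP.

How often such an estimate holds was counted on some computed cases of the class; for further cases it may hold less often.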